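`c1coc([C:9]2=[CH:2][CH:5]=[CH:3][C@H:7]2[SiH3:8])c1>>c1coc([C@@:9]2([SiH3:8])[CH:7]=[CH:3][CH:5]=[CH:2]2)c1`

`CO[C:9]1=[CH:2][CH:5]=[CH:3][C@@H:7]1[SiH3:8]>>CO[C@@:9]1([SiH3:8])[CH:2]=[CH:5][CH:3]=[CH:7]1`

As drawn, from left to right, either reaction is a [1,5]-sigmatropic shift of a silyl group around a cyclopentadiene ring.

The single change between the two structures is the group on C9: a furan ring in the 2-furyl member, a methoxy group in the methoxy member. In the 2-furyl member the furan ring is joined to C9 through the ring carbon next to its oxygen; in the methoxy member C9 carries the oxygen of the methoxy group. All else is common to the two reactants: a ring of five carbon atoms with a silyl group on its one saturated carbon. That carbon is C7, which bears silicon Si8 and one hydrogen and is bonded to C9 and C3. In both reactions the Si8-C7 bond breaks and the Si8-C9 bond forms, and the silyl group passes between two neighbouring ring atoms. C9-C2 drops to a single bond and C5-C3 drops to a single bond; C7-C3 rises to a double bond and C2-C5 rises to a double bond. The varied group stands directly on C9, the atom that gains the bond to silicon. Each product is a cyclopentadiene whose saturated carbon C9 bears both the silyl group and the varied group, with one hydrogen on C7.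

No lower barrier is named where the two lie within 1.0 kcal/mol; the barriers are told in electronic energy, in the gas phase; no structure is optimised anew for either level: the geometries are those of B3LYP-D3(BJ)/def2-SVP; the zero of both barriers is the reactant at its lowest located minimum.

At B3LYP-D3(BJ)/def2-SVP the calculation gives 18.2 kcal/mol for the 2-furyl member and 20.9 kcal/mol for the methoxy member; the 2-furyl member's is the lower by 2.7 kcal/mol.

The 2-furyl member's barrier stands at 18.2 kcal/mol and the methoxy member's at 20.3 kcal/mol at B3LYP-D3(BJ)/def2-TZVP; the 2-furyl member's is the lower by 2.1 kcal/mol.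

The barriers move by 0.0 kcal/mol for the 2-furyl member and by -0.6 kcal/mol for the methoxy member between B3LYP-D3(BJ)/def2-SVP and B3LYP-D3(BJ)/def2-TZVP; taken as the methoxy member's barrier less the 2-furyl member's, the gap is +2.7 kcal/mol at B3LYP-D3(BJ)/def2-SVP and +2.1 kcal/mol at B3LYP-D3(BJ)/def2-TZVP, a move of 0.6 kcal/mol.

Over 132 counted pairs, made of 107 reactions of this class, a gap moves by 0.3 kcal/mol in the median where a barrier moves by 0.4 kcal/mol (sizes alone), and by 0.6 kcal/mol or less in eight pairs of ten; the order that is called at B3LYP-D3(BJ)/def2-SVP, in 98 pairs, stands at B3LYP-D3(BJ)/def2-TZVP in 93, is turned round in none and is too close to call in 5; this pair is one of those counted.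

If a further pair of this class is in question, the gap at B3LYP-D3(BJ)/def2-SVP stands for the gap at B3LYP-D3(BJ)/def2-TZVP, give or take 0.6 kcal/mol in eight cases of ten; a single barrier moves further, though by less than twice as much: 0.4 kcal/mol in the median against 0.3 kcal/mol; these numbers leave aside how near either level comes to the truth.

Here the gap moves by 0.6 kcal/mol and so lies within the 0.6 kcal/mol that eight of ten keep; the pair's order holds: the 2-furyl member has the lower barrier at B3LYP-D3(BJ)/def2-SVP and at B3LYP-D3(BJ)/def2-TZVP.

How often such an estimate holds was counted on some computed cases of the class; for further cases it may hold less often.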